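Notes to self, for when I come back to this one. In `O=[N+]([O-])c1ccc(/[CH:7]=[CH:4]\[O:5][CH2:3][CH:2]=[CH2:9])cc1>>O=[N+]([O-])c1ccc([C@H:7]([CH2:9][CH:2]=[CH2:3])[CH:4]=[O:5])cc1` the bonds to account for are C7-C9, which forms, and O5-C3, which breaks. Reading the reactant along the labels gives a chain of six atoms: C7, C4, O5, C3, C2, C9. C7 carries the nitro-substituted benzene ring and is double-bonded to C4. O5 links C4 to C3, and C2 is double-bonded to the terminal methylene C9. Reading the product, C4-O5 rises to a double bond and C3-C2 rises to a double bond. C7-C4 drops to a single bond, and C2-C9 drops to a single bond. C4 ends up as an aldehyde carbon on C7, and C7 keeps the benzene ring.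

As drawn, from left to right, this step is a Claisen-type [3,3]-sigmatropic rearrangement of an allyl vinyl or allyl aryl ether, sulfide or amine.

The saddle point and the minima on both sides were optimised at B3LYP-D3(BJ)/def2-SVP in the gas phase, and every other level here is a single point on those geometries. At the saddle point the reacting atoms form a ring of six atoms, in a chair. What I want to pin down: how high is this saddle point at the level that found it, what do the other levels give for these structures, and what happens to the reaction energy?

What follows is electronic energy at B3LYP-D3(BJ)/def2-SVP in the gas phase, with each barrier counted from the reactant at its lowest located minimum, wherever nothing else is named. At the geometry's own level the calculation puts the saddle point at a barrier of 26.5 kcal/mol in electronic energy above the reactant at its lowest located minimum at B3LYP-D3(BJ)/def2-SVP in the gas phase. The next single point keeps the functional and swaps the basis set. That one comes out at a barrier of 25.2 kcal/mol in electronic energy above the reactant at its lowest located minimum at B3LYP-D3(BJ)/def2-TZVP//B3LYP-D3(BJ)/def2-SVP in the gas phase. Now a different functional on that same basis set. This calculation has a barrier of 33.5 kcal/mol in electronic energy above the reactant at its lowest located minimum at M06-2X/def2-TZVP//B3LYP-D3(BJ)/def2-SVP in the gas phase. The last single point goes back to the basis set of the geometry level, with a third functional. Here the result is a barrier of 33.6 kcal/mol in electronic energy above the reactant at its lowest located minimum at ωB97X-D/def2-SVP//B3LYP-D3(BJ)/def2-SVP in the gas phase.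

Now the far end of the path, the product against the reactant, levels in the same order. The geometry's own level gives a reaction energy of -10.4 kcal/mol in electronic energy between the reactant and the product, each at its lowest located minimum at B3LYP-D3(BJ)/def2-SVP in the gas phase. With the basis set swapped, the calculation has a reaction energy of -10.9 kcal/mol in electronic energy between the reactant and the product, each at its lowest located minimum at B3LYP-D3(BJ)/def2-TZVP//B3LYP-D3(BJ)/def2-SVP in the gas phase. The second functional gives a reaction energy of -10.7 kcal/mol in electronic energy between the reactant and the product, each at its lowest located minimum at M06-2X/def2-TZVP//B3LYP-D3(BJ)/def2-SVP in the gas phase. The third gives a reaction energy of -13.8 kcal/mol in electronic energy between the reactant and the product, each at its lowest located minimum at ωB97X-D/def2-SVP//B3LYP-D3(BJ)/def2-SVP in the gas phase.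

Last, the barrier at each single point set against the geometry's own level, again in that order. For the swapped basis set, from B3LYP-D3(BJ)/def2-SVP to B3LYP-D3(BJ)/def2-TZVP//B3LYP-D3(BJ)/def2-SVP the barrier, counted from the reactant at its lowest located minimum, falls by 1.3 kcal/mol; both barriers are in electronic energy in the gas phase. For the second functional, from B3LYP-D3(BJ)/def2-SVP to M06-2X/def2-TZVP//B3LYP-D3(BJ)/def2-SVP the barrier, counted from the reactant at its lowest located minimum, rises by 7.0 kcal/mol; both barriers are in electronic energy in the gas phase. For the third, from B3LYP-D3(BJ)/def2-SVP to ωB97X-D/def2-SVP//B3LYP-D3(BJ)/def2-SVP the barrier, counted from the reactant at its lowest located minimum, rises by 7.1 kcal/mol; both barriers are in electronic energy in the gas phase.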